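How high is the barrier of the step below, and what does its transition state look like?

The forecaster could see the drawn structures, the bonds that change, the level and the medium, and it could see no number of the calculation. The step in front of it was `C1CC([C:6](=[O:3])/[CH:2]=[CH:7]\[O:4][SiH3:9])C1>>C1CC(/[C:6]([O:3][SiH3:9])=[CH:2]/[CH:7]=[O:4])C1`. As drawn, from left to right, this step is a 1,5-shift of a silyl group between the two oxygens of a silyl enol ether of a 1,3-dicarbonyl compound.

In the reactant Si9 is bound to O4. O4 is joined to C7, C7 is double-bonded to C2, and C2 is joined to C6. C6 carries the carbonyl oxygen O3 and a four-membered carbon ring. The bond O3-Si9 forms and O4-Si9 breaks. C6-C2 rises to a double bond and C2-C7 drops to a single bond. C7-O4 rises to a double bond and O3-C6 drops to a single bond.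

The forecaster reasoned that the two oxygens already faced one another across the conjugated chain. The forecaster pictured a ring at the transition state in which the silicon was bound to both oxygens at once. It reasoned that silicon would accept this readily and that the chain would supply the electron density it needed. From this ease at silicon the forecaster inferred a figure for the barrier. The forecaster judged the two sides to be close in energy. It reasoned that a ketone carbonyl should be somewhat more stabilised than an aldehyde carbonyl, so the product should lie slightly above the reactant. The forecaster concluded that the transition state should be central with the silicon midway between the oxygens. It expected both silicon-oxygen distances to be stretched beyond a normal single bond. It expected the forming bond to O3 to be marginally shorter than the breaking bond to O4.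

Now to the calculation. The path has a single stage. Barriers are counted from the reactant at its lowest located minimum; unless something else is named they are given in electronic energy, in the gas phase, at ωB97M-V/def2-TZVP//B3LYP-D3(BJ)/def2-SVP. In the calculation, with the saddle point and the minima on both sides kept as optimised at B3LYP-D3(BJ)/def2-SVP, the barrier in electronic energy above the reactant at its lowest located minimum in the gas phase comes to 5.6 kcal/mol at B3LYP-D3(BJ)/def2-SVP, 4.7 kcal/mol at B3LYP-D3(BJ)/6-31G(d), 7.3 kcal/mol at ωB97X-D/6-311+G(d,p), 6.1 kcal/mol at ωB97X-D/def2-SVP and 5.5 kcal/mol at ωB97M-V/def2-TZVP. The blind forecast of 14.0 kcal/mol for the barrier in electronic energy above the reactant at its lowest located minimum at ωB97M-V/def2-TZVP//B3LYP-D3(BJ)/def2-SVP in the gas phase lies 8.5 kcal/mol over the calculated value. For the step as a whole the computed result is a -1.5 kcal/mol reaction energy in electronic energy between the separate, relaxed molecules of the two sides at ωB97M-V/def2-TZVP//B3LYP-D3(BJ)/def2-SVP in the gas phase.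

Next come the distances at silicon. Silicon starts with O4-Si9 measuring 1.72 Å at the reactant end of the path and finishes with O3-Si9 measuring 1.72 Å at the product end of the path. Between those ends lies the saddle point, which carries a single imaginary frequency of 269i cm-1. In that mode, O3-Si9 makes up 46% of the stretching of the two forming and breaking bonds in the imaginary mode, and O4-Si9 makes up 54% of the stretching of the two forming and breaking bonds in the imaginary mode. The optimised structure has O3-Si9 measuring 1.90 Å at the transition state. The forecast of 1.93 Å for O3-Si9 is 0.03 Å longer than the calculated value and counts as a hit. On the other side of the silicon stands O4-Si9 measuring 1.90 Å. The forecast of 1.96 Å for O4-Si9 is 0.06 Å longer than the calculated value and counts as a hit.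

What remains is the electronic picture of the saddle point. The charges are IAO charges and the bond orders are of Wiberg's kind, in the IAO basis, at B3LYP-D3(BJ)/def2-SVP. The silicon bridge shows O3-Si9 with a bond order of 0.48 at the transition state and O4-Si9 with a bond order of 0.47. The carbon chain has C6-C2 with a bond order of 1.33 and C2-C7 with a bond order of 1.40. The two carbon-oxygen links stand with O3-C6 with a bond order of 1.40 and C7-O4 with a bond order of 1.42. The charge goes from -0.52 e on O4 at the reactant end of the path to -0.45 e on O4 at the transition state. At the receiving oxygen it goes from -0.44 e on O3 at the reactant end of the path to -0.47 e on O3 at the transition state. The silicon itself goes from 0.86 e on Si9 at the reactant end of the path to 0.85 e on Si9 at the transition state.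

How far has the step come at this point? O3-Si9 stands at 60% of its change in bond order, and O4-Si9 stands at 40% of its change in bond order. The two forming and breaking bonds have made 50% of their change in bond order on average. The blind forecast that the transition state would be central holds: the transition state is central.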